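This case starts at the reactant end of the path, where each molecule still has every bond as drawn, and the reaction reads `c1csc([C:9]#[N+:3][O-:1])c1.C[Se][CH:8]=[CH2:4]>>C[Se][C@@H:8]1[C:9](c2cccs2)=[N:3][O:1][CH2:4]1`. As drawn, from left to right, this step is a 1,3-dipolar cycloaddition of a nitrile oxide to an alkene. On the left stand two molecules. In the nitrile oxide, a thiophene ring is attached to C9 through its carbon next to sulfur; C9 is triply bonded to N3, and N3 carries O1, with a formal positive charge on N3 and a formal negative charge on O1. In the selenium compound, C8 and C4 share a double bond; C8 carries a selenium atom with a methyl group, and C4 is a terminal methylene carbon. C8 bears one hydrogen and C4 bears two, and each keeps them on the right.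

On the right, these atoms stand in a ring of five: C8, C9, N3, O1 and C4. In that ring, O1 is bonded to N3 and C4, and N3 to O1 and C9. Reading the two sides against each other, two bonds form, C9-C8 and O1-C4. C8-C4 drops to a single bond, and C9-N3 is drawn as a double bond in the ring. The thiophene ring remains on C9 and the selenium on C8, so the two substituents end up on adjacent ring atoms.

Two conventions apply to what comes next. The level is B3LYP-D3(BJ)/def2-SVP in the gas phase, the energies are given in electronic energy and a barrier is counted from the complex of the two partners, unless something else is named. The charges are IAO charges and the bond orders are of Wiberg's kind, in the IAO basis. Along the path the bonds change in one stage.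

The open matters concern the position and the height of the transition state. Where on the path does it lie? 35% of the stretch of the path in which the bonds change lies before the transition state. There, the pairs to look at are C9 with C8 and O1 with C4. 35% into the stretch of the path in which the bonds change, the electronic energy at B3LYP-D3(BJ)/def2-SVP in the gas phase stands at 19.0 kcal/mol above the complex of the two partners; C9-C8 is 2.22 Å long (bond order 0.29), O1-C4 is 2.27 Å long (0.25). How far have the two forming bonds come at this saddle point? At the transition state the two forming bonds stand, on average, at 28% of their change in bond order; under 40% counts as early and over 60% as late, so it is early; the per cent of the stretch measures something else, the place on the way. How high does the transition state stand? The calculation finds a 19.0 kcal/mol barrier above the complex of the two partners, in electronic energy at B3LYP-D3(BJ)/def2-SVP in the gas phase. Beside it stands a 20.8 kcal/mol barrier above the complex of the two partners, in electronic energy at ωB97M-V/def2-TZVP//B3LYP-D3(BJ)/def2-SVP in the gas phase.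

Past the transition state, the same atoms C9, C8, O1 and C4 are the ones to look at. 73% into the stretch of the path in which the bonds change, the electronic energy at B3LYP-D3(BJ)/def2-SVP in the gas phase stands at 1.7 kcal/mol below the complex of the two partners; C9-C8 is 1.76 Å long (bond order 0.81), O1-C4 is 1.91 Å long (0.67). The path goes on beyond the point at 73% of that stretch: the energy there is still 34.8 kcal/mol above the minimum at the product end of the path. The step carries a -36.5 kcal/mol reaction energy between the minima at the two ends of the path, in electronic energy at B3LYP-D3(BJ)/def2-SVP in the gas phase. This step's reaction energy is better taken from ωB97M-V/def2-TZVP, which on the same geometries gives -45.5 kcal/mol.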